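Start with which groups sit on the reacting atoms in the reaction as drawn: `C[Si](C)(C)O/[CH:5]=[CH:6]/[CH2:2][B:1]1OCCO1>>C[Si](C)(C)O[C@H:5]([CH:6]=[CH2:2])[B:1]1OCCO1`. As drawn, from left to right, this step is a 1,3-borotropic shift of an allylboron compound.

What do you see on the left? B1 is a boron atom held in a five-membered ring, where it is bonded to two ring oxygens, and those two oxygens are linked through a two-carbon bridge. Its third bond runs to C2, a methylene carbon. C2 is joined to C6, and C6 bears one hydrogen. C6 and C5 share a double bond, drawn trans, with C2 on one end and the oxygen on the other. And C5? It bears one hydrogen and an oxygen, and that oxygen carries a trimethylsilyl group. So the boron stands at one end of a three-carbon chain, C2, C6, C5, and the trimethylsilyloxy group stands at the other end.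

Which bonds have to change? B1-C5 forms, joining boron to the other end of the chain. B1-C2 breaks. C2-C6 rises to a double bond, and C6-C5 drops to a single bond. The ring on boron and the trimethylsilyloxy group stay as drawn.

What does the right side hold that the left lacks? C5 now bears boron, the oxygen, one hydrogen and C6, four different groups, and it is drawn as a stereocentre with one configuration. C2 is now the methylene end of a vinyl group.

Geometries from B3LYP-D3(BJ)/def2-SVP; on them electronic energies in the gas phase, barriers from the reactant at its lowest located minimum. This step's barrier is 44.6 kcal/mol at B3LYP-D3(BJ)/def2-SVP and 47.6 kcal/mol at B3LYP-D3(BJ)/def2-TZVP: it moves by +3.0 kcal/mol. Over 47 steps of the class, computed alike, that change has a median of +2.2 kcal/mol; its middle eight tenths run from +1.4 kcal/mol to +2.6 kcal/mol: this step lies over the upper end of that span. What to allow for on a next step of this class computed alike: 0.8 kcal/mol around the barrier at B3LYP-D3(BJ)/def2-SVP with the class's median added, as in eight of ten or more of these steps. Held against this step: the sum, 46.8 kcal/mol, lies 0.8 kcal/mol from the barrier at B3LYP-D3(BJ)/def2-TZVP, 47.6 kcal/mol: inside the allowance.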